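`C/[CH:9]=[C:6](/O)[C:3](=[O:1])[NH:7]O`

The forecaster thought first of a shift of N7 along a chain of three carbon atoms. The structures show it: in `C/[CH:9]=[C:6](/O)[C:3](=[O:1])[NH:7]O` the nitrogen N7 is bonded to the carbonyl carbon C3, and in `C[CH:9]([C:6](O)=[C:3]=[O:1])[NH:7]O` it is bonded to C9, the carbon that bears the methyl group. N7-C9 forms and N7-C3 breaks. The four atoms N7, C3, C6 and C9 make up the ring of the transition state.

How high should the climb be? The forecaster reasoned that a shift of one atom across such a frame would lack a good orbital pathway. It reasoned that the angles of a ring of four atoms would add to the cost. The lone pair on N7 could help by attacking C9, the forecaster thought, but the hydroxyl group on N7 should weaken that attack. On the whole a high barrier was expected.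

Where should the saddle point lie? The forecaster assumed that the product would be the less stable end of the path. It reasoned that the transition state should therefore be late. N7-C3 was expected to be stretched beyond a normal single bond, and N7-C9 was expected to be somewhat shorter than N7-C3.

What does the geometry look like? The calculation starts from an N7-C3 distance of 1.35 Å at the reactant end of the path and ends at an N7-C9 distance of 1.47 Å at the product end of the path. At the saddle point the calculation gives 1.91 Å for N7-C9 and 1.50 Å for N7-C3 at the transition state.

How far have the two bonds come? A word on terms: by bond order is meant the Wiberg bond order in the IAO basis, by charge the IAO charge, at B3LYP-D3(BJ)/def2-SVP. According to the calculation, N7-C9 has made 53% of its change in bond order at the transition state, and N7-C3 has made 31% of its change in bond order. Over both, the two forming and breaking bonds have made 42% of their change in bond order on average. As for the course of the path, the path runs in two stages through a single transition state, with no minimum between them.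

What does the step cost? Throughout, energies are given in electronic energy at ωB97M-V/def2-TZVP//B3LYP-D3(BJ)/def2-SVP in the gas phase, unless something else is named, and a barrier is counted from the minimum at the reactant end of the path. The calculation gives a barrier of 59.5 kcal/mol in electronic energy above the minimum at the reactant end of the path at ωB97M-V/def2-TZVP//B3LYP-D3(BJ)/def2-SVP in the gas phase. For the two ends it gives a reaction energy of 31.7 kcal/mol in electronic energy between the minima at the two ends of the path at ωB97M-V/def2-TZVP//B3LYP-D3(BJ)/def2-SVP in the gas phase.

Now the guesses, one at a time. On the new bond: the blind forecast of 1.92 Å for N7-C9 at the transition state came out 0.01 Å too long, which counts as a hit. On the bond being given up: the forecast of 2.02 Å for N7-C3 came out 0.52 Å too long. On the place of the saddle point: the blind forecast that the transition state would be late does not hold: the saddle point is central. On the energy: the blind forecast of 48.0 kcal/mol for the barrier in electronic energy above the minimum at the reactant end of the path at ωB97M-V/def2-TZVP//B3LYP-D3(BJ)/def2-SVP in the gas phase came out 11.5 kcal/mol too low.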